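Here is the problem as it is set. Take the step `C[C:7](=[CH2:4])[C:1](O)(O)[NH:3]C>>C[C:7]([CH2:4][NH:3]C)=[C:1](O)O`. You are asked how high the barrier is, and what the two distances C4-N3 and N3-C1 are at the transition state. The convention for the answer is this: unless something else is named, an energy here is an electronic energy at B3LYP-D3/TZVP in the gas phase, and a barrier is counted from the reactant as the data set optimised it on its own. The RGD1 data set reports no path followed from this saddle point at a DFT level; it assigned the saddle point to this reaction with a trained classifier; the energies, at B3LYP-D3/TZVP, are the set's own, and the bond orders and charges are ours, at B3LYP-D3(BJ)/def2-SVP on the set's geometries.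

Begin with the drawn structures. In the reactant, C1 carries two hydroxyl groups and the methylamino nitrogen N3, and it is bonded to C7. C7 carries a methyl group and a double bond to the methylene carbon C4. In the product, N3 sits on C4, and the double bond stands between C7 and C1.

Which bonds change? C4-N3 forms. N3-C1 breaks. C4-C7 drops to a single bond. C1-C7 rises to a double bond. What ring do the reacting atoms make? Count them: N3, C1, C7, C4, a ring of four atoms, with nitrogen bridging the two ends of a three-carbon frame.

What would you guess with no computer at hand? A forecaster who saw only the structures expected such a shift in a four-membered arrangement to be costly, since poor overlap would be forced on the nitrogen. The forecaster reasoned that the two hydroxyl groups on C1 would stabilise positive charge there, so that the bond from C1 to nitrogen could stretch with ion-pair character. It reasoned that this help should keep the barrier from being extreme, although the gas phase would give no aid to charge separation. For the geometry, the forecaster expected both partial bonds to be long, with N3-C1 the shorter of the two.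

Now the height of the barrier. For this case the calculation gives a barrier in electronic energy at B3LYP-D3/TZVP in the gas phase (above the reactant as the data set optimised it on its own) that comes to 73.1 kcal/mol. On the barrier: the blind forecast of 44.0 kcal/mol for the barrier in electronic energy at B3LYP-D3/TZVP in the gas phase (above the reactant as the data set optimised it on its own) came out 29.1 kcal/mol too low.

What about the two sides of the step? Between them the calculation gives a -4.0 kcal/mol reaction energy in electronic energy at B3LYP-D3/TZVP in the gas phase (between the molecules of the two sides, each as the data set optimised it on its own). For the way back it gives a reverse barrier of 77.1 kcal/mol in electronic energy at B3LYP-D3/TZVP in the gas phase (above the product as the data set optimised it on its own).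

Next the geometry. The saddle point shows lengths of 1.77 Å for C4-N3 and 1.68 Å for N3-C1 at the transition state. On the forming bond: the forecast of 2.15 Å for C4-N3 came out 0.38 Å too long. On the breaking bond: the forecast of 2.05 Å for N3-C1 came out 0.37 Å too long.

How far has each bond changed in that one picture? You need a definition here: the bond orders are of Wiberg's kind, in the IAO basis and the charges are IAO charges, at B3LYP-D3(BJ)/def2-SVP on the data set's geometries. On the two bonds to nitrogen: C4-N3 has made 66% of its change in bond order at the transition state, and N3-C1 has made 27% of its change in bond order. Nitrogen is tied to both carbons, with a C4-N3 bond order of 0.66 and an N3-C1 bond order of 0.71. The carbon frame shows a C4-C7 bond order of 1.24 and a C1-C7 bond order of 1.06.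

And the ion-pair idea, where is the charge? The calculation puts 0.50 e on C1 and -0.26 e on N3.

The answer: a barrier of 73.1 kcal/mol in electronic energy at B3LYP-D3/TZVP in the gas phase (above the reactant as the data set optimised it on its own); C4-N3 at 1.77 Å and N3-C1 at 1.68 Å at the transition state.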